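As drawn in `CC[n:8]1[n:5][n:9][c:4](C)[n:6]1>>CC[N-:8][N+:6]#[C:4]C.[N:5]#[N:9]`, an ethyl group sits on N8 and a methyl group on C4, and the other three ring atoms, N5, N9 and N6, carry no substituent. As drawn, from left to right, this step is a loss of dinitrogen from a 2,5-disubstituted tetrazole to a nitrile imine.

The reactant `CC[n:8]1[n:5][n:9][c:4](C)[n:6]1` is a five-membered ring of four nitrogen atoms and one carbon atom. Going round the ring from the nitrogen that bears the ethyl group, the sequence is N8, N5, N9, C4, N6, and N6 closes the ring back onto N8. The two substituted ring atoms are separated on one side by N6 alone and on the other by the pair N5 and N9. The ethyl group is attached through its methylene end, and the bonds that tie the ethyl and methyl groups to the ring appear unchanged on both sides of the arrow.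

Two ring bonds break. C4-N9 breaks, which detaches N9 from the ring carbon, and N8-N5 breaks, which detaches N5 from the nitrogen bearing the ethyl group. These two bonds are the ones that tie the pair N5 and N9 to the remaining ring atoms, so the ring opens at two places and gives two molecules. N5-N9 is a triple bond in `N#N`, a molecule with no other atoms. The second product, `C[C:4]#[N+:6][N-:8]CC`, is an open chain with no ring: C4-N6 is a triple bond, N6 bears a formal positive charge, and N8, with two bonds, bears a formal negative charge. The two formal charges are of opposite sign, so this molecule is neutral overall, as are the reactant and dinitrogen.

Both barriers count from the minimum at the reactant end of the path, at B3LYP-D3(BJ)/def2-SVP, with geometries and harmonic frequencies of that level, as an ideal gas at 298.15 K and 1 atm; in this class one molecule passes through the saddle point. A Gibbs free energy of activation adds to the electronic barrier the changes in zero-point energy, thermal enthalpy and, times minus the temperature, entropy. The barrier goes from 44.7 kcal/mol in electronic energy to 40.8 kcal/mol in free energy: by -3.9 kcal/mol. One molecule keeps its translation and nearly all its rotation: the entropy term alone comes to -0.8 kcal/mol. In the 56 reactions counted for this class the median correction is -4.3 kcal/mol, four in five from -4.9 kcal/mol to -3.9 kcal/mol; here it lies at the upper end of that range. What to try on a further reaction of the class: take off 4.3 kcal/mol, allow a margin of 0.6 kcal/mol; at least four cases in five stayed inside that. What the median correction gives here, 40.4 kcal/mol, misses the computed 40.8 kcal/mol by 0.4 kcal/mol: inside the margin.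

How often such an estimate holds was counted on some computed cases of the class; for further cases it may hold less often.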